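`C[SiH:8](C)[CH2:3][CH:2]=[O:5]`

One change separates our two molecules: the hydrogen on C2 of `C[SiH:8](C)[CH2:3][CH:2]=[O:5]` gives way to a cyclopropyl group in `C[SiH:8](C)[CH2:3][C:2](=[O:5])C1CC1`. Everything else on the board stays as drawn. Si8 carries two methyl groups and a hydrogen and sits on C3, and C3 sits on C2, the carbonyl carbon that holds O5.

Let us write out the step for the hydrogen member, `C[SiH:8](C)[CH2:3][CH:2]=[O:5]>>C[SiH:8](C)[O:5][CH:2]=[CH2:3]`, and read it. Si8 leaves C3 and ends up on O5. The Si8-O5 bond forms, Si8-C3 breaks, C3-C2 rises to a double bond and C2-O5 drops to a single bond.

Where does the new group sit? On C2, the atom in the middle of the shift, whose bonds to C3 and O5 both change order. Si8 is bonded to C2 neither in the reactant nor in the product. What does a group on C2 do to the barrier? Does it reach the bonds at Si8, which end on the neighbours of C2? What happens to the charge on O5, and where does the step end?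

We need one convention on the board: what follows is electronic energy at ωB97M-V/def2-TZVP on geometries from B3LYP-D3(BJ)/def2-SVP in the gas phase wherever nothing else is named, with each barrier counted from the reactant at its lowest located minimum. In the calculation, going from the hydrogen member to the cyclopropyl member lowers the barrier in electronic energy above the reactant at its lowest located minimum at ωB97M-V/def2-TZVP//B3LYP-D3(BJ)/def2-SVP in the gas phase by 2.1 kcal/mol, from 31.8 kcal/mol to 29.7 kcal/mol.

Now to the two transition states, with one definition added: by bond order is meant the Wiberg bond order in the IAO basis, by charge the IAO charge, at B3LYP-D3(BJ)/def2-SVP. O5 is bonded to C2, and we begin at the bond that forms on it. How long is Si8-O5 at each saddle point? Si8-O5 at the transition state of the cyclopropyl member, 1.96 Å, is shorter than that bond at the transition state of the hydrogen member, 2.00 Å.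

Then comes the bond that breaks, with the charges at its two ends. The two members are about the same in the Si8-C3 distance, the charge on Si8 and the charge on C3, all at the transition state.

We turn to O5, the atom joined to the carbon that bears the group. What charge does it carry in each member? The charge on O5 at the transition state of the hydrogen member, -0.47 e, is more positive than that at the transition state of the cyclopropyl member, -0.51 e.

How evenly do the two bonds at Si8 change in the hydrogen member? Si8-C3 and Si8-O5 are about equally far along at the transition state of the hydrogen member. And where on the path does the saddle point stand? The transition state is central in both members.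

Now the end of the step, with `C=CO[SiH](C)C` and `C=C(O[SiH](C)C)C1CC1` on the board. The reaction energy in electronic energy between the separate, relaxed molecules of the two sides at ωB97M-V/def2-TZVP//B3LYP-D3(BJ)/def2-SVP in the gas phase for the cyclopropyl member, -6.6 kcal/mol, is higher than that for the hydrogen member, -11.5 kcal/mol.

We close with the method that supplied the geometries: the barrier in electronic energy above the reactant at its lowest located minimum at B3LYP-D3(BJ)/def2-SVP in the gas phase for the hydrogen member, 35.0 kcal/mol, is higher than that for the cyclopropyl member, 32.9 kcal/mol.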